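The pair for these notes: `FC(F)(F)[C@@H:2]([CH:7]=[CH2:4])[O:6][C:1]#[N:3]>>FC(F)(F)/[CH:2]=[CH:7]\[CH2:4][N:3]=[C:1]=[O:6]` and `COC[C@H:2]([CH:7]=[CH2:4])[O:6][C:1]#[N:3]>>COC/[CH:2]=[CH:7]\[CH2:4][N:3]=[C:1]=[O:6]`. The two reactions shown share their class: either one, taken from left to right as drawn, is a [3,3]-sigmatropic rearrangement of an allylic cyanate or thiocyanate to an isocyanate or isothiocyanate.

Same in both members: the chain N3, C1, O6, C2, C7, C4, and every bond change along it. Left-hand side, each member is an allylic cyanate: C2 carries O6, O6 carries C1, C1 is triple-bonded to N3, and C2 also carries C7, which is double-bonded to the end carbon C4. Right-hand side, each member is an allylic isocyanate: C4 carries N3, and C1 stands between N3 and O6 with a double bond to each. N3-C4 forms, a bond the left-hand side does not have. O6-C2 breaks. C1-O6 rises to a double bond, C2-C7 rises to a double bond, C7-C4 drops to a single bond, and N3-C1 is double on the right-hand side where it was triple on the left. The one group that is changed: a trifluoromethyl group in the trifluoromethyl member, a methoxymethyl group in the methoxymethyl member. On the left-hand side it sits on C2, right on an atom whose bonds change, the carbon that holds O6. On the right-hand side it is on C2 too, now one end of the double bond to C7, and two atoms, C2 and C7, lie between it and C4.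

Right-hand side less left-hand side, taken between the reactant and the product, each at its lowest located minimum: that is either member's reaction energy; the four numbers rest on the structures optimised in the gas phase; the reaction energies compared are electronic ones, from the single level B3LYP-D3(BJ)/def2-SVP; two reaction energies within 1.0 kcal/mol of each other are too close to call; otherwise the more negative one is named as the lower. The trifluoromethyl member's reaction energy in the gas phase amounts to -32.8 kcal/mol, the methoxymethyl member's to -30.3 kcal/mol: the trifluoromethyl member is lower in reaction energy by 2.5 kcal/mol. The reaction energies in a conductor-like polarizable continuum model of toluene are -31.2 kcal/mol (the trifluoromethyl member) and -28.1 kcal/mol (the methoxymethyl member): a difference of 3.1 kcal/mol, and the trifluoromethyl member lies lower. The difference, the methoxymethyl member's reaction energy less the trifluoromethyl member's, is itself a reaction energy: that of a formal exchange, the methoxymethyl member's reaction run forwards and the trifluoromethyl member's run backwards. Between the gas phase and the conductor-like model of toluene the shifts in reaction energy are +1.6 kcal/mol for the trifluoromethyl member, +2.2 kcal/mol for the methoxymethyl member; the difference between the two changes by 0.6 kcal/mol, from +2.5 kcal/mol to +3.1 kcal/mol. The count for this class covers 205 pairs built from 147 reactions: this change of medium shifts a reaction energy by 1.5 kcal/mol and the difference within a pair by 0.2 kcal/mol, median sizes; in eight pairs out of ten the difference changes by at most 0.5 kcal/mol; ranking is possible in the gas phase for 151 pairs: in the conductor-like model of toluene the ranking comes out the same in 143, opposite in none, too close to call in 8; this pair was itself counted. For a pair of the class that was not counted, the difference in the conductor-like model of toluene can be put equal to the one in the gas phase, a rule that is off by 0.5 kcal/mol or less eight times out of ten; in 143 of the 151 ranked pairs the lower member stays the same; single reaction energies are shifted at least twice as much, 1.5 kcal/mol against 0.2 kcal/mol in the median; what is measured is the change of medium, not the error of the continuum model. In this pair the difference changes by 0.6 kcal/mol, outside the rule's 0.5 kcal/mol; and the trifluoromethyl member keeps the lower reaction energy from the gas phase to the conductor-like model of toluene.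

How often such an estimate holds was counted on some computed cases of the class; for further cases it may hold less often.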